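I start from the drawing: `O=C1CC[N+:4](=[CH2:1])[N-:7]1.Fc1ccc(C[C:2]#[CH:8])cc1>>O=C1CC[N:4]2[CH2:1][CH:8]=[C:2](Cc3ccc(F)cc3)[N:7]12`. There are two partners, and I take them in turn. The left partner holds a five-membered ring with two adjacent nitrogens. N4 carries the formal plus charge and N7 the formal minus charge. C1 is a methylene end, drawn double to N4. N7 has a carbonyl carbon next to it in the ring. N4 has a ring methylene on its other side. The right partner is an alkyne. C8 is its end carbon and carries one hydrogen. C2 carries a methylene group, and that methylene links to a para-fluorophenyl ring.

Now the product. C1 is bonded to C8 there, and N7 is bonded to C2. So two bonds form: C1-C8 and N7-C2. C1-N4 is drawn double in the reactant and single in the product. C8-C2 is drawn triple in the reactant and double in the product. The product holds two five-membered rings that share a nitrogen-nitrogen bond. The carbonyl group and the fluorinated ring are drawn alike on both sides.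

As drawn, from left to right, this step is a 1,3-dipolar cycloaddition of an azomethine imine to an alkyne.

The atoms to follow are C1, C8, N7 and C2. What is open now is how the path runs, and for that I need numbers. Energies are given in electronic energy at B3LYP-D3(BJ)/def2-SVP in the gas phase and a barrier is counted from the complex of the two partners, unless something else is named. Also, bond orders are Wiberg bond orders in the IAO basis and charges are IAO charges.

I look at C1-C8 and N7-C2 at the reactant end of the stretch. Once 2% of the stretch of the path in which the bonds change lies behind, the electronic energy at B3LYP-D3(BJ)/def2-SVP in the gas phase has come to 5.4 kcal/mol above the complex of the two partners; C1-C8 measures 2.62 Å (bond order 0.07), N7-C2 measures 2.70 Å (0.05).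

Now I go to the saddle point. Where does the transition state lie? 32% of the stretch of the path in which the bonds change lies before the transition state. The two forming bonds have made 27% of their change in bond order at the transition state, on average: by that measure (under 40% early, over 60% late) it is early; where it lies on the way, in per cent of the stretch, is another measure.

I write down its height. The calculation gives a barrier of 12.1 kcal/mol in electronic energy above the complex of the two partners at B3LYP-D3(BJ)/def2-SVP in the gas phase. Beside it I place a barrier of 15.9 kcal/mol in electronic energy above the complex of the two partners at ωB97M-V/def2-TZVP//B3LYP-D3(BJ)/def2-SVP in the gas phase.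

I keep my eye on C1 and N7. Do C1-C8 and N7-C2 change together or one after the other? Along the path C1-C8 changes before N7-C2. I place each bond on the stretch: C1-C8 is half changed at 39% of the stretch of the path in which the bonds change, and N7-C2 is half changed at 64% of that stretch.

Next I look at C1-C8 and N7-C2 once more. Once 75% of the stretch of the path in which the bonds change lies behind, the electronic energy at B3LYP-D3(BJ)/def2-SVP in the gas phase has come to 16.9 kcal/mol below the complex of the two partners; C1-C8 measures 1.57 Å (bond order 0.95), N7-C2 measures 1.91 Å (0.68).

From the point at 75% of that stretch the energy has 36.6 kcal/mol yet to fall to the minimum at the product end of the path. The whole path has a -53.5 kcal/mol reaction energy in electronic energy between the minima at the two ends of the path at B3LYP-D3(BJ)/def2-SVP in the gas phase.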